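The question is how high the barrier of the step `CC[C:7]1=[CH:3][CH:5]=[CH:9][C@@H:2]1[B:6](C)C>>CC[C:7]1=[CH:2][C@@H:9]([B:6](C)C)[CH:5]=[CH:3]1` is, and how that number depends on the kind of energy in which it is quoted.

The bond B6-C9 has to form and the bond B6-C2 has to break. The drawn ring holds five carbon atoms and bears an ethyl group. The ethyl group stands on C7. Boron carries two methyl groups and passes from C2 to its ring neighbour C9. In the ring, C2-C7 rises to a double bond and C5-C3 rises to a double bond. C9-C5 drops to a single bond and C3-C7 drops to a single bond.

The step drawn here, read from left to right, is a [1,5]-sigmatropic shift of a boryl group around a cyclopentadiene ring.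

Two things are open. How high does the saddle point stand above the reactant? And how far does that figure move as one passes from one kind of energy to the next?

The level is ωB97M-V/def2-TZVP//B3LYP-D3(BJ)/def2-SVP in the gas phase and the energies are given in electronic energy, unless something else is named; a barrier is counted from the reactant at its lowest located minimum.

One saddle point stands behind each of the figures that come next. The bare electronic energy is the starting point, and here the step has a barrier of 3.1 kcal/mol in electronic energy above the reactant at its lowest located minimum at ωB97M-V/def2-TZVP//B3LYP-D3(BJ)/def2-SVP in the gas phase.

The zero-point correction comes next, and it leaves the step with a barrier of 2.8 kcal/mol in electronic energy with zero-point energy above the reactant at its lowest located minimum at ωB97M-V/def2-TZVP//B3LYP-D3(BJ)/def2-SVP in the gas phase.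

The enthalpy of activation is the enthalpy of the saddle point minus that of the reactant: the difference in electronic energy plus the zero-point and thermal terms. The step shows a barrier of 2.4 kcal/mol in enthalpy above the reactant at its lowest located minimum at ωB97M-V/def2-TZVP//B3LYP-D3(BJ)/def2-SVP in the gas phase. For this change of kind alone, going from electronic energy to enthalpy at B3LYP-D3(BJ)/def2-SVP in the gas phase moves the barrier, counted from the reactant at its lowest located minimum, by 0.7 kcal/mol, which counts as about the same.

Free energy comes next, and its harmonic form gives a barrier of 2.9 kcal/mol in free energy (harmonic, 1 atm) above the reactant at its lowest located minimum at ωB97M-V/def2-TZVP//B3LYP-D3(BJ)/def2-SVP in the gas phase.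

What does the treatment of the low modes do to this figure? The calculation arrives at a barrier of 3.1 kcal/mol in free energy (low modes after Grimme, 1 atm) above the reactant at its lowest located minimum at ωB97M-V/def2-TZVP//B3LYP-D3(BJ)/def2-SVP in the gas phase. For this kind, going from electronic energy to free energy (low modes after Grimme, 1 atm) at B3LYP-D3(BJ)/def2-SVP in the gas phase moves the barrier, counted from the reactant at its lowest located minimum, by 0.0 kcal/mol, which counts as about the same.

What does the choice of standard state do? With the harmonic treatment, the step has a barrier of 2.9 kcal/mol in free energy (harmonic, 1 M) above the reactant at its lowest located minimum at ωB97M-V/def2-TZVP//B3LYP-D3(BJ)/def2-SVP in the gas phase. With the low modes after Grimme, it has a barrier of 3.1 kcal/mol in free energy (low modes after Grimme, 1 M) above the reactant at its lowest located minimum at ωB97M-V/def2-TZVP//B3LYP-D3(BJ)/def2-SVP in the gas phase.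

Where does the step lead? The product carries boron on C9.

The step shows a reaction energy of 0.4 kcal/mol in electronic energy between the minima at the two ends of the path at B3LYP-D3(BJ)/def2-SVP in the gas phase.

The step has a reaction energy of 0.0 kcal/mol in electronic energy between the minima at the two ends of the path at ωB97M-V/def2-TZVP//B3LYP-D3(BJ)/def2-SVP in the gas phase.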